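`C[N-:1][N+:4]#[C:9]C(F)(F)F.C[CH:7]=[CH2:2]>>C[N:1]1[N:4]=[C:9](C(F)(F)F)[CH2:2][C@@H:7]1C`

`C[N-:1][N+:4]#[C:9]C(F)(F)F.COC[CH:7]=[CH2:2]>>COC[C@H:7]1[N:1](C)[N:4]=[C:9](C(F)(F)F)[CH2:2]1`

The two reactions shown share their class: either one, taken from left to right as drawn, is a 1,3-dipolar cycloaddition of a nitrile imine to an alkene.

The methyl member and the methoxymethyl member have one partner in common on the left-hand side, the nitrile imine `C[N-:1][N+:4]#[C:9]C(F)(F)F`: a chain of C9, N4 and N1, with a trifluoromethyl group on C9, a methyl group on N1, a formal positive charge on N4 and a formal negative charge on N1. The second partner on the left-hand side is an alkene with the double bond C2-C7, in which C2 is a terminal methylene carbon. On the right-hand side of each reaction stands one molecule, a five-membered ring of N1, N4, C9, C2 and C7 that carries no formal charges. Two bonds are new there: C9-C2 and N1-C7. C9-N4, a triple bond on the left-hand side, is a double bond in the ring, and C2-C7 drops to a single bond. The one changed group stands on C7: a methyl group in the methyl member, and in the methoxymethyl member a methoxymethyl group, with its oxygen on the carbon bonded to C7. On the left-hand side that group is attached directly to the alkene carbon C7; on the right-hand side it is attached directly to the ring carbon C7, an end of the new bond N1-C7.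

Only the medium changes; the reaction energies stay electronic and at B3LYP-D3(BJ)/def2-SVP; for both members the reaction energy is taken between the separate, relaxed molecules of the two sides, right-hand side less left-hand side; the structures of reactants and products were optimised once, in the gas phase, and both media use them; two reaction energies within 1.0 kcal/mol of each other are too close to call; otherwise the more negative one is named as the lower. The methyl member's reaction energy in the gas phase amounts to -71.5 kcal/mol, the methoxymethyl member's to -73.3 kcal/mol: the methoxymethyl member is lower in reaction energy by 1.8 kcal/mol. Taken in a conductor-like polarizable continuum model of acetonitrile, the reaction energy is -71.4 kcal/mol in the methyl member's case and -72.4 kcal/mol in the methoxymethyl member's: a difference of 1.0 kcal/mol, too close to call. Run the methoxymethyl member's reaction forwards and the methyl member's backwards, on paper: the energy of that exchange is the methoxymethyl member's reaction energy less the methyl member's. Putting the conductor-like model of acetonitrile in place of the gas phase shifts the methyl member's reaction energy by +0.1 kcal/mol and the methoxymethyl member's by +0.9 kcal/mol; the difference between the two changes by 0.8 kcal/mol, from -1.8 kcal/mol to -1.0 kcal/mol. The count for this class covers 178 pairs built from 213 reactions: a pair's difference changes by a median of 0.7 kcal/mol, against 1.2 kcal/mol for a reaction energy alone, both as sizes; in eight pairs out of ten the change is 1.2 kcal/mol or less; 123 pairs can be ranked in the gas phase, and in the conductor-like model of acetonitrile the ranking is unchanged in 109, reversed in none and lost, as too close, in 14; the pairs counted for the class include this pair. Looking ahead to the next pair of this class, take the difference in the conductor-like model of acetonitrile to be its value in the gas phase: within 1.2 kcal/mol of that value eight times out of ten; the lower member stays the lower in 109 of 123 pairs that can be ranked; one reaction energy alone shifts by 1.2 kcal/mol in the median, more than the 0.7 kcal/mol of a difference but short of double; the 1.2 kcal/mol reflects how the differences scatter, not how accurate the continuum model is. For this pair the rule is off by 0.8 kcal/mol, a miss within the 1.2 kcal/mol that covers eight pairs in ten; the ranking that can be given in the gas phase, with the methoxymethyl member lower, is too close to call in the conductor-like model of acetonitrile.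

How often such an estimate holds was counted on some computed cases of the class; for further cases it may hold less often.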